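`C[C:3](=[O:8])[C@@H:7](C1CC1)[SiH3:4]`

Si4-O8 is the bond to be made and Si4-C7 the bond to be broken in `C[C:3](=[O:8])[C@@H:7](C1CC1)[SiH3:4]>>C/[C:3]([O:8][SiH3:4])=[CH:7]\C1CC1`. The step drawn here, read from left to right, is a 1,3-shift of a silyl group from carbon to oxygen. The reactant is a ketone: C3 is the carbonyl carbon, double-bonded to O8 and joined to a methyl group and to C7. C7 is a stereocentre that carries one hydrogen, a cyclopropyl ring, the silyl group and C3. Si4 carries three hydrogens. The product is a silyl enol ether, in which O8 links Si4 to C3. C3-O8 drops to a single bond, and C7-C3 rises to a double bond. In the product C7 is an alkene carbon bearing one hydrogen and the cyclopropyl ring, and C3 is an alkene carbon bearing the methyl group and O8. The methyl group and the cyclopropyl ring stand cis across the double bond. A reaction energy is the difference between the reactant and the product, each at its lowest located minimum; all energies are electronic energies in the gas phase; only the level of the energy changes: the geometries are those of B3LYP-D3(BJ)/def2-SVP. At B3LYP-D3(BJ)/def2-SVP this step's reaction energy is -6.9 kcal/mol; at B3LYP-D3(BJ)/def2-TZVP it is -9.7 kcal/mol, a shift of -2.8 kcal/mol. Within the class, over 203 counted steps, the shift has a median of -2.5 kcal/mol, eight of ten from -3.3 kcal/mol to -1.8 kcal/mol; this step, one of those counted, lies inside that span. With a further step of this class in hand, take 2.5 kcal/mol off the value at B3LYP-D3(BJ)/def2-SVP, and the result estimates its reaction energy at B3LYP-D3(BJ)/def2-TZVP, give or take 0.8 kcal/mol, that span's farthest reach from its median; such a margin covers the move from one level to the other and says nothing of the error left at the second. Worked on this step, -6.9 kcal/mol less 2.5 kcal/mol makes -9.4 kcal/mol, where B3LYP-D3(BJ)/def2-TZVP gives -9.7 kcal/mol, 0.3 kcal/mol away, inside the margin.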